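`Clc1ccc([N:5]=[N+:8]=[N-:7])cc1.O=C[CH:9]=[CH2:3]`

In the azide, N5 carries the para-chlorophenyl ring, N8 is the central nitrogen with the formal positive charge, and N7 is the terminal nitrogen with the formal negative charge. In the alkene, C9 carries the aldehyde group, and C3 is the methylene end of the double bond C3-C9. The step as drawn is `Clc1ccc([N:5]=[N+:8]=[N-:7])cc1.O=C[CH:9]=[CH2:3]>>O=C[C@H:9]1[N:7]=[N:8][N:5](c2ccc(Cl)cc2)[CH2:3]1`. The step drawn here, read from left to right, is a 1,3-dipolar cycloaddition of an azide to an alkene. Two bonds form: N5-C3 joins the nitrogen that bears the aromatic ring to the methylene carbon, and N7-C9 joins the terminal nitrogen to the carbon that bears the aldehyde group. The drawn product has a ring of five atoms, made up of C3, C9, N7, N8 and N5. In that product, C3-C9 drops to a single bond and N5-N8 drops to a single bond. N5 is bonded to the aromatic ring, to N8 and to C3. The double bond of the new ring lies between N7 and N8. C9 is a ring carbon that bears one hydrogen and the aldehyde group, and C3 is a ring methylene. The chlorine atom and the carbon-oxygen double bond take part in none of the drawn bond changes.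

Energies enter at this stage of the argument. For all that comes, unless something else is named, barriers are counted from the complex of the two partners and given in electronic energy, in the gas phase, at B3LYP-D3(BJ)/def2-SVP. Likewise, by bond order is meant the Wiberg bond order in the IAO basis. The atoms to watch along the path are the pairs that become bonded. For N5-C3 and N7-C9, the point at 3% of the stretch of the path in which the bonds change has an electronic energy at B3LYP-D3(BJ)/def2-SVP in the gas phase of 7.9 kcal/mol above the complex of the two partners, with 2.48 Å for N5-C3 (bond order 0.08), 2.74 Å for N7-C9 (0.04). Along the path the bonds change in one stage. Where does the transition state lie? The transition state comes at 45% of the stretch of the path in which the bonds change. How high does it stand? The calculation finds a barrier of 16.5 kcal/mol above the complex of the two partners, in electronic energy at B3LYP-D3(BJ)/def2-SVP in the gas phase. Beside it stands a barrier of 20.1 kcal/mol above the complex of the two partners, in electronic energy at ωB97M-V/def2-TZVP//B3LYP-D3(BJ)/def2-SVP in the gas phase. How far have the bond changes come at the transition state? Judged by how far the bond changes have come at the transition state, 35% on average (under 40% early, over 60% late), the transition state is early; the per cent of the stretch says where it lies on the way, which is another measure. Back at N5-C3 and N7-C9, the point at 49% of the stretch of the path in which the bonds change has an electronic energy at B3LYP-D3(BJ)/def2-SVP in the gas phase of 16.4 kcal/mol above the complex of the two partners, with 2.00 Å for N5-C3 (bond order 0.44), 2.21 Å for N7-C9 (0.35). From the point at 49% of that stretch the energy has 36.1 kcal/mol yet to fall to the minimum at the product end of the path. The step has a reaction energy that comes to -19.7 kcal/mol between the minima at the two ends of the path, in electronic energy at B3LYP-D3(BJ)/def2-SVP in the gas phase.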